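Faced with `C1CC1[N+:2](=[CH2:8])[O-:4].CC(=O)OCC[C:9]#[CH:7]>>CC(=O)OCC[C:9]1=[CH:7][CH2:8][N:2](C2CC2)[O:4]1`, the forecaster reasoned that the unsubstituted carbon C8 would have open access to its partner.

The step drawn here, read from left to right, is a 1,3-dipolar cycloaddition of a nitrone to an alkyne. Partner A is `[CH2:8]=[N+:2]([O-:4])C1CC1`, which bears N2, O4 and C8, and partner B is `[CH:7]#[C:9]CCOC(C)=O`, which bears C7 and C9.

In partner A, N2 carries the cyclopropyl ring and binds both O4 and C8, which has two hydrogens. In partner B, C7 is the terminal carbon of the triple bond, and C9 carries the saturated chain that ends in the ester group. Two bonds form, C8-C7 and O4-C9, and the product holds a five-membered ring in which N2 and O4 are neighbours.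

Which of the two new bonds should be the shorter at the transition state? The forecaster expected C8-C7 to be clearly shorter than O4-C9, because the terminal carbon C7 should be the easier one to reach.

How hard should the step be? The forecaster judged partner B a sluggish reactant, with its saturated chain and distant ester group. It thought partner A small and reactive. The forecaster reasoned that the barrier would strike a balance between these two.

And where on the path should the transition state lie? The forecaster reasoned that two new single bonds in exchange for two pi bonds would make the step strongly exothermic. It concluded that the transition state should come early, with both forming bonds still long.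

Now to the structure itself. The optimised transition state has a C8-C7 distance of 2.10 Å at the transition state. For this carbon-carbon contact, the forecast of 2.20 Å for C8-C7 was 0.10 Å too long, which counts as a hit. The other forming bond stands at an O4-C9 distance of 2.17 Å. The forecast of 2.35 Å for O4-C9 was 0.18 Å too long.

In the closed ring of the product, the calculation has a C8-C7 distance of 1.51 Å at the product end of the path and an O4-C9 distance of 1.37 Å. How do the bonds travel between those two ends? Along the path the bonds change in one stage.

What does it cost to reach the saddle point? Here the level is ωB97M-V/def2-TZVP//B3LYP-D3(BJ)/def2-SVP in the gas phase, energies are told in electronic energy and a barrier is measured from the separated molecules, save where something else is named. Over the whole step the calculation finds a reaction energy of -53.2 kcal/mol at ωB97M-V/def2-TZVP//B3LYP-D3(BJ)/def2-SVP in the gas phase, in electronic energy, between the separate, relaxed molecules of the two sides. The climb to the transition state comes out as a 12.6 kcal/mol barrier at ωB97M-V/def2-TZVP//B3LYP-D3(BJ)/def2-SVP in the gas phase, in electronic energy, above the separated molecules. The blind forecast of 16.0 kcal/mol for the barrier in electronic energy above the separated molecules at ωB97M-V/def2-TZVP//B3LYP-D3(BJ)/def2-SVP in the gas phase was 3.4 kcal/mol too high.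

Which orbital pairing stands closest across the two partners? Partner A offers the HOMO of partner A at -6.1 eV at B3LYP-D3(BJ)/def2-SVP along with the LUMO of partner A at -0.7 eV at B3LYP-D3(BJ)/def2-SVP. Partner B offers the HOMO of partner B at -7.4 eV at B3LYP-D3(BJ)/def2-SVP along with the LUMO of partner B at 0.3 eV at B3LYP-D3(BJ)/def2-SVP. The gap from the HOMO of partner B to the LUMO of partner A at B3LYP-D3(BJ)/def2-SVP, 6.7 eV, is larger than the gap from the HOMO of partner A to the LUMO of partner B at B3LYP-D3(BJ)/def2-SVP, 6.4 eV.

Next comes the charge. The charges are IAO charges and the bond orders are of Wiberg's kind, in the IAO basis, at B3LYP-D3(BJ)/def2-SVP. The partners carry a net charge of 0.01 e on partner A at the transition state and a net charge of -0.01 e on partner B at the transition state. The carbon end of partner A runs from -0.25 e on C8 at the reactant end of the path to -0.17 e on C8 at the transition state. Its oxygen end runs from -0.54 e on O4 at the reactant end of the path to -0.47 e on O4 at the transition state. On partner B, the terminal carbon runs from -0.25 e on C7 at the reactant end of the path to -0.26 e on C7 at the transition state. The internal carbon runs from -0.01 e on C9 at the reactant end of the path to 0.02 e on C9 at the transition state.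

How far have the bonds come? The saddle point has C8-C7 with a bond order of 0.40 and O4-C9 with a bond order of 0.29. Among the bonds of the starting molecules, the same structure has C8-N2 with a bond order of 1.37, C7-C9 with a bond order of 2.46 and N2-O4 with a bond order of 1.21. C8-C7 has covered 39% of the way to its product bond order, and O4-C9 has covered 28% of the way to its product bond order. The two forming bonds have made 33% of their change in bond order on average. As for the position on the path, the blind forecast that the transition state would be early holds: this is an early transition state.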